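Student: How high is the barrier when `C[CH2:9][CH:6]([OH:8])NN` hands a hydrogen and its ethyl group to `[H]/[N:3]=[N:5]/[H]`, and what does the saddle point look like?

Tutor: Let me begin with somebody who saw only the structures. The forecaster pictured a group transfer around a ring of six reacting atoms. It reasoned that a hydrogen should be cheap to hand over, since a hydrogen would bridge two heavy atoms easily. It reasoned that a saturated carbon would be costly to hand over, because C9 would have to sit between C6 and N5 with its substituents flattened. The forecaster concluded that the carbon part should dominate the barrier, and it expected a barrier above those usual for hydrogen transfers of this kind. It thought that the new carbonyl and the new bond from nitrogen to hydrogen would make the reaction release energy, and that this should moderate the barrier. For the geometry, the forecaster expected H8 to sit roughly between O8 and N3 in equal measure. It expected C9-C6 to be substantially stretched. The forecaster judged that the transition state would be central overall.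

Now read the drawn structures yourself: `C[CH2:9][CH:6](NN)[OH:8].[H]/[N:3]=[N:5]/[H]>>C[CH2:9][NH:5][NH2:3].NN[CH:6]=[O:8]`. N3-H8 forms and C9-N5 forms, while H8-O8 breaks and C9-C6 breaks. C6-O8 rises to a double bond, and N5-N3 drops to a single bond. The products are `CCNN` and `NNC=O`.

At the saddle point the calculation gives N3-H8 at 1.06 Å and C9-N5 at 2.46 Å and H8-O8 at 1.60 Å and C9-C6 at 2.15 Å at the transition state. A word on conventions is needed next: charges are IAO charges and bond orders are Wiberg bond orders in the IAO basis, at B3LYP-D3(BJ)/def2-SVP on the data set's geometries. On the hydrogen side, N3-H8 has made 79% of its change in bond order at the transition state, and H8-O8 has made 82% of its change in bond order. On the carbon side, C9-C6 has made 52% of its change in bond order, and C9-N5 has made 30% of its change in bond order. Setting the two new bonds side by side, the bond order of N3-H8 at the transition state, 0.73, is larger than that of C9-N5, 0.30. For the two bonds that keep their atoms, the calculation gives C6-O8 with a bond order of 1.44 at the transition state and N5-N3 with a bond order of 1.57. Over the whole ring, the four forming and breaking bonds have made 61% of their change in bond order on average, and the calculation gives a synchronicity of 0.78 at the transition state.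

That brings us to your question about height. On the energies: what follows is electronic energy at B3LYP-D3/TZVP in the gas phase wherever nothing else is named, with each barrier counted from the separate reactants, each as the data set optimised it on its own. The RGD1 data set reports no path followed from this saddle point at a DFT level; it assigned the saddle point to this reaction with a trained classifier; the energies, at B3LYP-D3/TZVP, are the set's own, and the bond orders and charges are ours, at B3LYP-D3(BJ)/def2-SVP on the set's geometries. The calculation gives a barrier in electronic energy at B3LYP-D3/TZVP in the gas phase (above the separate reactants, each as the data set optimised it on its own) that comes to 47.9 kcal/mol. Between the two sides it gives a reaction energy in electronic energy at B3LYP-D3/TZVP in the gas phase (between the molecules of the two sides, each as the data set optimised it on its own) that comes to -27.3 kcal/mol. For the back reaction it gives a reverse barrier of 75.3 kcal/mol in electronic energy at B3LYP-D3/TZVP in the gas phase (above the separate products, each as the data set optimised it on its own).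

Now the verdicts, item by item. On the barrier: the blind forecast of 48.0 kcal/mol for the barrier in electronic energy at B3LYP-D3/TZVP in the gas phase (above the separate reactants, each as the data set optimised it on its own) was 0.1 kcal/mol too high, which counts as a hit. On the breaking carbon-carbon bond: the blind forecast of 2.05 Å for C9-C6 at the transition state was 0.10 Å too short, which counts as a hit. On the place of the hydrogen: the forecast of 1.25 Å for N3-H8 was 0.19 Å too long. On the look of the saddle point as a whole: the blind forecast that the transition state would be central does not hold: the transition state is late.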